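What do the drawn structures say before any energy is known? The azide `C[N:8]=[N+:7]=[N-:2]` carries its methyl group on N8, and N2 is the end nitrogen with the formal negative charge. In the alkene `[CH2:1]=[C:9](COC)C(=O)OC`, C1 is a bare methylene end, while C9 bears both an ester group and a methoxymethyl group. N8-C9 forms and N2-C1 forms, so a five-membered ring closes, and the product is `COC[C@:9]1(C(=O)OC)[CH2:1][N:2]=[N:7][N:8]1C`, in which C9 has four non-hydrogen neighbours.

How high should the climb be? The forecaster reasoned that the ester group on C9 should ease the attack of the azide on the alkene. It expected the methoxymethyl group on the same carbon to push the other way, since C9 would become a quaternary centre. For the reaction energy, the forecaster reasoned that trading two pi bonds for two sigma bonds should release much energy. It thought that the loss of conjugation between ester and double bond would take some of that back.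

A number needs a convention before it means anything: unless something else is named, an energy here is an electronic energy at ωB97M-V/def2-TZVP on geometries from B3LYP-D3(BJ)/def2-SVP in the gas phase, and a barrier is counted from the separated molecules. For the saddle point, a ring of five reacting atoms with the ester carbonyl group s-trans to the reacting C1-C9 double bond, the calculation finds a barrier of 16.3 kcal/mol in electronic energy above the separated molecules at ωB97M-V/def2-TZVP//B3LYP-D3(BJ)/def2-SVP in the gas phase. On the height of the climb, the blind forecast of 21.0 kcal/mol for the barrier in electronic energy above the separated molecules at ωB97M-V/def2-TZVP//B3LYP-D3(BJ)/def2-SVP in the gas phase was 4.7 kcal/mol too high. The blind forecast of -27.0 kcal/mol for the reaction energy in electronic energy between the separate, relaxed molecules of the two sides at ωB97M-V/def2-TZVP//B3LYP-D3(BJ)/def2-SVP in the gas phase was 2.6 kcal/mol too high.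

Is that the only honest figure for this saddle point? What does vibration at absolute zero change? Here going from electronic energy to electronic energy with zero-point energy at B3LYP-D3(BJ)/def2-SVP in the gas phase raises the barrier, counted from the separated molecules, by 1.3 kcal/mol. With thermal terms, going from electronic energy to enthalpy at B3LYP-D3(BJ)/def2-SVP in the gas phase moves the barrier, counted from the separated molecules, by 0.6 kcal/mol, which counts as about the same. What is the figure once entropy enters? The same saddle point then stands at a barrier of 30.8 kcal/mol in free energy (harmonic, 1 atm) above the separated molecules at ωB97M-V/def2-TZVP//B3LYP-D3(BJ)/def2-SVP in the gas phase.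

How far can the softest vibrations be trusted as harmonic? In the treatment after Grimme, each vibration's entropy is placed between that of a harmonic oscillator and that of a free rotor, the softer the vibration the closer to the rotor, while zero-point energy and enthalpy stay harmonic. Treated this way, the computed result is a barrier of 31.2 kcal/mol in free energy (low modes after Grimme, 1 atm) above the separated molecules at ωB97M-V/def2-TZVP//B3LYP-D3(BJ)/def2-SVP in the gas phase. Which standard state is meant remains to be asked, and with the other one the climb comes out as a barrier of 29.3 kcal/mol in free energy (low modes after Grimme, 1 M) above the separated molecules at ωB97M-V/def2-TZVP//B3LYP-D3(BJ)/def2-SVP in the gas phase.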